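`COC(=O)[C:6]#[N+:5][N-:4]C.Cl[C:8]#[CH:9]`

Five atoms make up the ring in which the bonds change at the saddle point: N4, N5 and C6 of one molecule, C8 and C9 of the other. The three-atom partner is `COC(=O)[C:6]#[N+:5][N-:4]C`, in which N4 carries a methyl group and a formal negative charge, N5 a formal positive charge, and C6 the methyl ester group. The two-atom partner is `Cl[C:8]#[CH:9]`, an alkyne with chlorine on C8 and hydrogen on C9. Two bonds form in the one step: C6-C9 forms, and N4-C8 forms. The product is `COC(=O)[c:6]1[n:5][n:4](C)[c:8](Cl)[cH:9]1`, a five-membered ring as drawn, with the chlorine-bearing carbon next to the methylated nitrogen and the ester group on the carbon beside the other nitrogen.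

The saddle point and the minima on both sides of it were optimised at B3LYP-D3(BJ)/def2-SVP in the gas phase. Every other level discussed below is a single point on those same structures. What this case can show is therefore narrow. How high is the barrier of this cycloaddition at the level that found the geometries? What do the other levels give for it? And by how much does each of them differ from the starting level?

A word on conventions comes before the energies: barriers are counted from the separated molecules; unless something else is named they are given in electronic energy, in the gas phase, at B3LYP-D3(BJ)/def2-SVP. For the climb to the saddle point, the calculation finds a barrier in electronic energy above the separated molecules at B3LYP-D3(BJ)/def2-SVP in the gas phase that comes to 3.9 kcal/mol. Keeping the same functional, a single point with another basis set of like size yields a barrier in electronic energy above the separated molecules at B3LYP-D3(BJ)/6-31G(d)//B3LYP-D3(BJ)/def2-SVP in the gas phase that comes to 3.4 kcal/mol. The triple-zeta single point returns a barrier in electronic energy above the separated molecules at B3LYP-D3(BJ)/def2-TZVP//B3LYP-D3(BJ)/def2-SVP in the gas phase that comes to 7.2 kcal/mol. The remaining level has a barrier in electronic energy above the separated molecules at PBE0-D3(BJ)/def2-SVP//B3LYP-D3(BJ)/def2-SVP in the gas phase that comes to 3.9 kcal/mol.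

The reaction energies are taken in the same order. The geometry's own level has a reaction energy in electronic energy between the separate, relaxed molecules of the two sides at B3LYP-D3(BJ)/def2-SVP in the gas phase that comes to -118.8 kcal/mol. Next stands a reaction energy in electronic energy between the separate, relaxed molecules of the two sides at B3LYP-D3(BJ)/6-31G(d)//B3LYP-D3(BJ)/def2-SVP in the gas phase that comes to -120.2 kcal/mol. The third entry is a reaction energy in electronic energy between the separate, relaxed molecules of the two sides at B3LYP-D3(BJ)/def2-TZVP//B3LYP-D3(BJ)/def2-SVP in the gas phase that comes to -110.4 kcal/mol, and the fourth is a reaction energy in electronic energy between the separate, relaxed molecules of the two sides at PBE0-D3(BJ)/def2-SVP//B3LYP-D3(BJ)/def2-SVP in the gas phase that comes to -129.5 kcal/mol.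

There remain the shifts of the barrier against the level of the geometries, again level by level. For the first of the single points, in electronic energy in the gas phase, the change from B3LYP-D3(BJ)/def2-SVP to B3LYP-D3(BJ)/6-31G(d)//B3LYP-D3(BJ)/def2-SVP moves the barrier, counted from the separated molecules, by 0.5 kcal/mol, which counts as about the same. For the second, in electronic energy in the gas phase, the change from B3LYP-D3(BJ)/def2-SVP to B3LYP-D3(BJ)/def2-TZVP//B3LYP-D3(BJ)/def2-SVP raises the barrier, counted from the separated molecules, by 3.2 kcal/mol. For the third, in electronic energy in the gas phase, the change from B3LYP-D3(BJ)/def2-SVP to PBE0-D3(BJ)/def2-SVP//B3LYP-D3(BJ)/def2-SVP moves the barrier, counted from the separated molecules, by 0.1 kcal/mol, which counts as about the same.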